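`CO/[CH:5]=[CH:4]/CCC/[CH:6]=[C:9](\C(F)(F)F)[CH:2]=[CH2:8]`

The bonds to make are C8-C5 and C6-C4, and none has to be broken, in this reaction: `CO/[CH:5]=[CH:4]/CCC/[CH:6]=[C:9](\C(F)(F)F)[CH:2]=[CH2:8]>>CO[C@@H:5]1[CH2:8][CH:2]=[C:9](C(F)(F)F)[C@H:6]2CCC[C@H:4]21`.

As drawn, from left to right, this step is an intramolecular Diels-Alder reaction.

What is the molecule on the left? It is one open chain. C8 is a methylene end, double-bonded to C2. C2 is singly bonded to C9, and C9 is double-bonded to C6, which gives the diene C8, C2, C9, C6. Three methylene groups link C6 to C4, and C4 is double-bonded to C5.

What sits at the atoms of the new bonds, and beside them? C8 carries two hydrogens. C6 carries one hydrogen and the methylene link. C4 carries one hydrogen and the other end of that link. C5 carries one hydrogen and a methoxy group, bonded through its oxygen. C9 lies between the diene's inner bond and C6 and carries the trifluoromethyl group; C2 carries one hydrogen.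

What is the molecule on the right? It is a bicycle, with a ring of six carbons fused to a ring of five carbons. The two rings share C6-C4, and the three methylene groups close the ring of five. C5, C6 and C4 are stereocentres as drawn.

What becomes of the drawn double bonds? C2-C9 rises to a double bond. C8-C2 drops to a single bond, C9-C6 drops to a single bond, and C5-C4 drops to a single bond.

The geometries come from B3LYP-D3(BJ)/def2-SVP and stay the same at both levels; a reaction energy is the difference between the reactant and the product, each at its lowest located minimum; electronic energies in the gas phase are used throughout.

This step's reaction energy is -37.5 kcal/mol at B3LYP-D3(BJ)/def2-SVP and -32.4 kcal/mol at B3LYP-D3(BJ)/def2-TZVP; that is a shift of +5.1 kcal/mol.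

Over 360 counted steps of this class, shifts run from +5.0 kcal/mol to +7.9 kcal/mol in eight cases of ten, with a median of +6.1 kcal/mol; this step is among those counted and lies inside that span.

For a further step in this class, the estimate of the reaction energy at B3LYP-D3(BJ)/def2-TZVP is the value at B3LYP-D3(BJ)/def2-SVP plus 6.1 kcal/mol, with a margin of 1.8 kcal/mol, as far as that span reaches from the median; such a margin covers the move from one level to the other and says nothing of the error left at the second.

Applied to this step, the rule turns -37.5 kcal/mol into -31.4 kcal/mol (plus 6.1 kcal/mol); the value computed at B3LYP-D3(BJ)/def2-TZVP is -32.4 kcal/mol; 1.0 kcal/mol apart, inside the margin. This step's reaction energy is better taken from ωB97M-V/def2-TZVP, which on the same geometries gives -41.8 kcal/mol.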